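`C[C:7]#[CH:9].COC(=O)c1ccc([S:2][OH:3])cc1`

Bonds to make: C7-H3 and C9-S2; bond to break: O3-H3, all in `C[C:7]#[CH:9].COC(=O)c1ccc([S:2][OH:3])cc1>>COC(=O)c1ccc([S@@:2](/[CH:9]=[CH:7]/C)=[O:3])cc1`. The step drawn here, read from left to right, is a syn addition of a sulfenic acid to an alkyne over five centres, giving the vinyl sulfoxide. The alkyne is `[CH:9]#[C:7]C`, a chain of three carbons. C9 is its terminal carbon and carries one hydrogen, C7 is its internal carbon and carries the methyl group, and C7-C9 is the triple bond. The other molecule is the sulfenic acid `COC(=O)c1ccc([S:2][OH:3])cc1`. Its benzene ring has two substituents para to each other: a methyl ester on one side, and S2 on the other. S2 is bonded to a ring carbon and to O3, and O3 carries H3. The acid therefore supplies both atoms that add across the alkyne, S2 and H3. H3 passes from O3 to C7, and S2 bonds to C9. New in the product `C/[CH:7]=[CH:9]/[S@@:2](=[O:3])c1ccc(C(=O)OC)cc1`: C9 bears S2 and its own hydrogen, C7 bears the methyl group and the former H3, and C7-C9 is drawn as a double bond. S2 and the methyl group stand trans across that double bond, with H3 on the same side as S2. S2 now bears a ring carbon, C9 and O3, and is drawn as a stereocentre. The link between sulfur and oxygen, drawn single in the acid, is drawn double here, and O3 carries no hydrogen. The class here is one where two molecules meet at the saddle point; the barriers stand above the separated molecules, and B3LYP-D3(BJ)/def2-SVP supplied energies, geometries and harmonic frequencies, for ideal gases at 298.15 K, 1 atm each. To the electronic barrier are added the changes in zero-point energy and thermal enthalpy and the entropy term, which is minus the temperature times the change in entropy. +9.6 kcal/mol: that is the correction of this step, whose barrier is 12.0 kcal/mol in electronic energy and 21.6 kcal/mol in free energy. Two molecules become one unit at the saddle point, so free motion turns into vibration: the entropy term alone comes to +11.6 kcal/mol. 338 of this class's steps give a median correction of +10.7 kcal/mol; their middle four fifths span +9.4 kcal/mol to +12.2 kcal/mol; the step told here lies inside that range. Add 10.7 kcal/mol to a further step's electronic barrier to estimate its barrier in free energy; of the class's counted steps at least four in five lay within the margin, 1.5 kcal/mol. Here: 22.7 kcal/mol by the sum, 21.6 kcal/mol by the calculation: 1.1 kcal/mol apart, inside the margin.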